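I start with the drawing. `C1CC12[CH:3]=[CH:9][CH:7]=[CH:6]2` is a five-membered carbon ring with two double bonds, one between C3 and C9, the other between C7 and C6. Its one saturated ring carbon is also a corner of a cyclopropane, and that spiro carbon stands between C3 and C6. So C3 and C6 are the two ends of the diene, and each sits right next to the cyclopropane-bearing carbon. `Fc1cc(F)cc([CH:5]=[O:1])c1` is an aldehyde. C5 is double-bonded to O1, carries one hydrogen and hangs on a benzene ring. That ring has two fluorine atoms, in the two meta positions.

Now I join them. The reaction as drawn is `C1CC12[CH:3]=[CH:9][CH:7]=[CH:6]2.Fc1cc(F)cc([CH:5]=[O:1])c1>>Fc1cc(F)cc([C@H:5]2[C@@H:3]3C4(CC4)[C@@H:6]([CH:7]=[CH:9]3)[O:1]2)c1`. I read off the changes. C3-C5 forms and C6-O1 forms, two new bonds. C5-O1 drops to a single bond. C3-C9 and C7-C6 drop to single bonds, and C9-C7 rises to a double bond. The spiro carbon ends up as a one-atom bridge between C3 and C6, and the cyclopropane stays on it.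

Where is the fork? The bonds give me none: both paths make C3-C5 and C6-O1. The fork is in the name. One path is endo and leads to `Fc1cc(F)cc([C@@H:5]2[O:1][C@@H:6]3[CH:7]=[CH:9][C@H:3]2C32CC2)c1`. The other is exo and leads to `Fc1cc(F)cc([C@H:5]2[O:1][C@@H:6]3[CH:7]=[CH:9][C@H:3]2C32CC2)c1`. I compare the two drawings, and the one difference is the configuration at C5, the carbon bearing the difluorophenyl group.

What should separate them? The forecaster pictured the aryl ring of the endo path tucked under the diene. The forecaster pictured the aryl ring of the exo path pointing toward the spiro carbon. It reasoned that the rigid cyclopropane would give the exo path an extra push. It thought that the endo path would gain some attractive contact between the aryl ring and the diene. The forecaster expected that the endo barrier would lie below the exo barrier and that the gap would be clear.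

Here the level is ωB97M-V/def2-TZVP//B3LYP-D3(BJ)/def2-SVP in the gas phase, energies are told in electronic energy and a barrier is measured from the separated molecules, save where something else is named. On the ordering of the two paths, the blind forecast that the endo path would have the lower barrier holds: the barrier in electronic energy above the separated molecules at ωB97M-V/def2-TZVP//B3LYP-D3(BJ)/def2-SVP in the gas phase on the exo path, 22.0 kcal/mol, is higher than that on the endo path, 20.0 kcal/mol. The blind forecast of 1.5 kcal/mol for the gap by which the endo path would lie below the other, both barriers taken in electronic energy above the separated molecules at ωB97M-V/def2-TZVP//B3LYP-D3(BJ)/def2-SVP in the gas phase, came out 0.5 kcal/mol too small, which counts as a hit.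

I write the result down plainly. The endo path is favoured over the exo path, of the paths computed, and the barrier in electronic energy above the separated molecules at ωB97M-V/def2-TZVP//B3LYP-D3(BJ)/def2-SVP in the gas phase of the exo path lies 2.0 kcal/mol above that of the endo path.

What about the products? The reaction energy in electronic energy between the separate, relaxed molecules of the two sides at ωB97M-V/def2-TZVP//B3LYP-D3(BJ)/def2-SVP in the gas phase on the endo path, -7.4 kcal/mol, and that on the exo path, -7.3 kcal/mol, are about the same.

I leave that there and go to the saddle points, one at a time. The reacting atoms form a ring of six atoms on both paths. Before I say how far the bonds have come, I fix the measure. The bond orders are of Wiberg's kind, in the IAO basis, at B3LYP-D3(BJ)/def2-SVP. The endo saddle point has 1.98 Å for C3-C5 and 1.98 Å for C6-O1 at the endo transition state. The exo saddle point has 1.97 Å for C3-C5 and 2.01 Å for C6-O1 at the exo transition state. Where does each stand along its path? The transition state is central in both paths. Next I set the two forming bonds side by side, path against path. The two paths are about the same in the C3-C5 distance, the mean share of their change in bond order that the two forming bonds have made and the synchronicity, all at the transition state. The bond left to look at is C6-O1, with a C6-O1 distance of 1.98 Å at the endo transition state and a C6-O1 distance of 2.01 Å at the exo transition state.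

One last check on the two barriers: the barrier in electronic energy above the separated molecules at B3LYP-D3(BJ)/def2-SVP in the gas phase on the exo path, 19.4 kcal/mol, is higher than that on the endo path, 17.8 kcal/mol.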